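`C[C:3]1=[CH:2][CH:7]=[CH:6][C@:8]1(C)[CH:9]=O`

The bonds to be made and broken, C9-C6 and C9-C8, are read off the reaction as drawn: `C[C:3]1=[CH:2][CH:7]=[CH:6][C@:8]1(C)[CH:9]=O>>C[C:3]1=[C:8](C)[C@@H:6]([CH:9]=O)[CH:7]=[CH:2]1`. The step drawn here, read from left to right, is a [1,5]-sigmatropic shift of an acyl group around a cyclopentadiene ring.

What is the starting molecule? It is a cyclopentadiene, a carbon ring of five atoms running C3, C2, C7, C6, C8 and back to C3. Two double bonds stand in the ring, one between C2 and C3 and one between C6 and C7, and a single bond joins C2 to C7. C8 is the one saturated ring atom. It carries a methyl group and a formyl group, and its ring neighbours are C3 and C6. C3 bears another methyl group, while C2, C6 and C7 each bear one hydrogen.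

Which group changes its place? It is the formyl group, whose carbon is C9. C9 keeps its hydrogen and its double bond to oxygen. Its link to the ring is what changes: C9-C8 breaks and C9-C6 forms. C6 and C8 are neighbours in the ring, and the bond between them is single on both sides of the arrow.

What becomes of the double bonds? C8-C3 rises to a double bond, and so does C7-C2. C6-C7 drops to a single bond, and C2-C3 does the same.

What is new in the product? C6 is now the saturated ring atom, bearing the formyl group and its hydrogen, and it is the stereocentre as drawn. The methyl group on C8 has stayed there, and the two methyl groups now stand on the doubly bonded pair C3 and C8.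

On geometries from B3LYP-D3(BJ)/def2-SVP throughout: electronic energies in the gas phase, with barriers from the reactant at its lowest located minimum.

This step's barrier reads 13.7 kcal/mol at B3LYP/def2-SVP and 14.7 kcal/mol at B3LYP-D3(BJ)/def2-SVP, a move by +1.0 kcal/mol. The class's own record, 136 steps computed alike: a median move of +0.4 kcal/mol, eight of ten from -0.3 kcal/mol to +1.2 kcal/mol: this step lies inside that span. Between B3LYP/def2-SVP and B3LYP-D3(BJ)/def2-SVP the class's median move is small, +0.4 kcal/mol: on a next step of this class computed alike it is the allowance that counts: 0.8 kcal/mol around the barrier at B3LYP/def2-SVP with the median added, as in eight of ten or more of these steps. This step's own sum, 14.1 kcal/mol, misses its barrier at B3LYP-D3(BJ)/def2-SVP by 0.6 kcal/mol: within the allowance; with nothing added the two barriers lie 1.0 kcal/mol apart; this step is itself among the 136 steps counted.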